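Start with what you can read off the drawing. Here is the hydroxymethyl member: `C/[N+:1]([CH2-:10])=[CH:8]/[C:5](C)=[O:3].C[C:6](CO)=[CH2:4]>>C[N:1]1[CH2:10][CH2:4][C@@:6](C)(CO)[C@H:8]1[C:5](C)=[O:3]`. The dipole `[CH2-:10]/[N+:1](C)=[CH:8]\[C:5](C)=[O:3]` has an acetyl group on C8 and a bare methylene end at C10, with a methyl group on N1 between them. The alkene `[CH2:4]=[C:6](C)CO` has a bare methylene end at C4, while C6 bears a methyl group and a hydroxymethyl group. Two bonds form, C8-C6 and C10-C4. The product `CC(=O)[C@H]1N(C)CC[C@@]1(C)CO` has a five-membered ring.

What is changed? In `[CH2:4]=[C:6](C)OC` a methoxy group replaces the hydroxymethyl group, and the dipole stays the same. The varied group sits directly on C6, an atom that gains a bond.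

What would you expect from the structures alone? The forecaster reasoned that the acetyl group pulled electron density out of the dipole. The forecaster thought that the methoxy oxygen would feed its lone pair into positive character at C6. A hydroxymethyl group should help only weakly, because its oxygen would stand one atom removed from C6. The forecaster expected the lower barrier for the methoxy member, by a clear gap.

For the energies, unless something else is named, barriers are counted from the separated molecules and given in electronic energy, in the gas phase, at ωB97M-V/def2-TZVP//B3LYP-D3(BJ)/def2-SVP. The blind forecast that the methoxy member would have the lower barrier does not hold: the barrier in electronic energy above the separated molecules at ωB97M-V/def2-TZVP//B3LYP-D3(BJ)/def2-SVP in the gas phase for the methoxy member, 9.2 kcal/mol, is higher than that for the hydroxymethyl member, 3.6 kcal/mol. As to the size of the separation, the blind forecast of 3.0 kcal/mol for the gap by which the methoxy member would lie below the other, both barriers taken in electronic energy above the separated molecules at ωB97M-V/def2-TZVP//B3LYP-D3(BJ)/def2-SVP in the gas phase, came out 8.6 kcal/mol too large. Going from one member to the other, the barrier in electronic energy above the separated molecules at ωB97M-V/def2-TZVP//B3LYP-D3(BJ)/def2-SVP in the gas phase of the hydroxymethyl member lies 5.6 kcal/mol below that of the methoxy member. Beside that stands a second pair of barriers: the barrier in electronic energy above the separated molecules at B3LYP-D3(BJ)/def2-SVP in the gas phase for the methoxy member, 2.7 kcal/mol, is higher than that for the hydroxymethyl member, -4.0 kcal/mol.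

Now you can open up the transition states. Charges are IAO charges and bond orders are Wiberg bond orders in the IAO basis, at B3LYP-D3(BJ)/def2-SVP. Take C8-C6, the bond at the carbon that carries the varied group, and C10-C4 beside it. How far has each come? At the transition state of the methoxy member, C8-C6 is less advanced than C10-C4, and C10-C4 is further along than C8-C6 at the transition state of the hydroxymethyl member. Along the whole path, the transition state is early in both members. The two members are about the same in the mean share of their change in bond order that the two forming bonds have made, the charge on C10 and the synchronicity, all at the transition state.

Where does the step end? The reaction energy in electronic energy between the separate, relaxed molecules of the two sides at ωB97M-V/def2-TZVP//B3LYP-D3(BJ)/def2-SVP in the gas phase for the hydroxymethyl member, -58.0 kcal/mol, is lower than that for the methoxy member, -50.2 kcal/mol.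

Now look at the charges, beginning with the acetyl-bearing end of the dipole. The calculation has -0.23 e on C8 at the transition state of the methoxy member beside -0.21 e on C8 at the transition state of the hydroxymethyl member. Then you turn to the two alkene carbons. The charge on C6 at the transition state of the methoxy member, 0.23 e, is more positive than that at the transition state of the hydroxymethyl member, 0.03 e. At the methylene end, the charge on C4 at the transition state of the hydroxymethyl member, -0.30 e, is more positive than that at the transition state of the methoxy member, -0.36 e.

Does the charge on C4 go along with the barrier here?

In this pair the lower barrier in electronic energy above the separated molecules at ωB97M-V/def2-TZVP//B3LYP-D3(BJ)/def2-SVP in the gas phase goes with the less negative charge on C4 at the transition state.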